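`O=[S:3]1(=O)[CH2:4][CH:1]=[CH:6][C@@H:5]1c1cccc(F)c1>>O=[S:3]=O.Fc1cccc(/[CH:5]=[CH:6]\[CH:1]=[CH2:4])c1`

`O=[S:3]1(=O)[CH2:4][CH:1]=[CH:6][C@@H:5]1c1ccco1>>O=[S:3]=O.c1coc(/[CH:5]=[CH:6]\[CH:1]=[CH2:4])c1`

Read from left to right, both reactions drawn here are of one class: each is a cheletropic loss of sulfur dioxide from a 3-sulfolene to a diene.

In the 3-fluorophenyl member and the 2-furyl member alike, the core of the starting material stays the same. It is a five-membered ring of one sulfur and four carbons, and the sulfur carries two oxygens. Going round the ring from S3, you meet the methylene carbon C4, the two alkene carbons C1 and C6, and then C5, which closes the ring back to S3. The bonds that break are C4-S3 and C5-S3, the two links that hold the sulfur in the ring. No bond forms between atoms that were unbonded at the start. In the same step, C4-C1 and C6-C5 each rise to a double bond, and C1-C6 drops to a single bond. The one thing changed is the group on C5, an atom that loses its bond to sulfur and ends up in a double bond. The 3-fluorophenyl group is a benzene ring with fluorine meta to its point of attachment. The 2-furyl group is a five-membered ring holding one oxygen, attached through the carbon beside that oxygen. Each member gives sulfur dioxide and an open-chain diene running C5, C6, C1, C4, with C4 as a methylene end and the group still on C5.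

The barriers are told in electronic energy, in the gas phase; either member's barrier starts from the reactant at its lowest located minimum; a gap is called only where it is larger than 1.0 kcal/mol; one set of geometries, from B3LYP-D3(BJ)/def2-SVP, serves both levels.

The 3-fluorophenyl member comes to a barrier of 31.9 kcal/mol at M06-2X/def2-TZVP, the 2-furyl member to one of 30.1 kcal/mol; between the two lies a gap of 1.8 kcal/mol, the 2-furyl member being the lower.

At ωB97M-V/def2-TZVP the barrier is 34.7 kcal/mol for the 3-fluorophenyl member and 33.1 kcal/mol for the 2-furyl member; between the two lies a gap of 1.6 kcal/mol, the 2-furyl member being the lower.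

The 3-fluorophenyl member's barrier moves by +2.8 kcal/mol from M06-2X/def2-TZVP to ωB97M-V/def2-TZVP, the 2-furyl member's by +3.0 kcal/mol; taken as the 2-furyl member's barrier less the 3-fluorophenyl member's, the gap is -1.8 kcal/mol at M06-2X/def2-TZVP and -1.6 kcal/mol at ωB97M-V/def2-TZVP, a move of 0.2 kcal/mol.

Over 397 counted pairs, made of 293 reactions of this class, the median size of a barrier's move is 2.1 kcal/mol, that of a gap's move 0.2 kcal/mol; 0.4 kcal/mol or less holds for eight of ten gaps; the order that is called at M06-2X/def2-TZVP, in 240 pairs, stands at ωB97M-V/def2-TZVP in 227, is turned round in none and is too close to call in 13; this pair is among those counted.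

With a further pair of the class in view, take the gap at M06-2X/def2-TZVP as the estimate of the gap at ωB97M-V/def2-TZVP, usually to within 0.4 kcal/mol; a barrier by itself moves by 2.1 kcal/mol in the median, at least twice as far as a gap (0.2 kcal/mol); how true either level is lies outside these numbers.

With 0.2 kcal/mol, the move of this pair's gap lies within the 0.4 kcal/mol that eight of ten keep; and the order stands: the lower barrier is the 2-furyl member's at M06-2X/def2-TZVP and at ωB97M-V/def2-TZVP.

How often such an estimate holds was counted on some computed cases of the class; for further cases it may hold less often.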